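Faced with `CC(C)c1cc[n:7]cc1.C[C:5](=[O:9])[O:2][OH:8]>>CC(C)c1cc[n+:7]([O-:8])cc1.C[C:5]([OH:9])=[O:2]`, the forecaster pictured a single motion carrying one oxygen of the peroxide over to the ring nitrogen. The step drawn here, read from left to right, is an oxidation of a pyridine at nitrogen to its N-oxide by a peracid. Partner A is `CC(C)c1cc[n:7]cc1`, which bears N7, and partner B is `C[C:5](=[O:9])[O:2][OH:8]`, which bears H8, O2, C5, O8 and O9.

What can be read off the drawing? N7 stands in a six-membered ring, and the isopropyl group sits on the ring carbon opposite it. In partner B, O8 holds H8 and is joined to O2, while C5 bears O2 and the doubly bonded O9. Two bonds form, N7-O8 and H8-O9, and two break, O8-H8 and O8-O2. On the right, N7 has a formal positive charge and O8 a formal negative one, O9 carries the former H8 and is now singly bonded to C5, and O2 stands doubly bonded to C5.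

How high should the climb be? The forecaster reasoned that the isopropyl group should make N7 slightly more nucleophilic. It reasoned that the methyl group of partner B would leave the oxygen transfer not especially fast. The forecaster argued that a pyridine nitrogen should still be a good nucleophile. From these points the forecaster inferred a figure for the barrier above the complex of the two partners.

What should the saddle point look like? The forecaster reasoned that the heavy atoms would lead and the proton would lag. It expected O8-O2 to be well stretched and N7-O8 to be partly formed. The forecaster expected O8-H8 to be slightly lengthened and H8-O9 to remain a strong contact. The forecaster concluded that the saddle point would be early, since the proton should have hardly moved and N7-O8 should still be long.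

Is there a genuine saddle point to ask about? The calculation finds a single imaginary frequency of 394i cm-1. Next comes the height, and that needs a convention: the level is ωB97M-V/def2-TZVP//B3LYP-D3(BJ)/def2-SVP in the gas phase, the energies are given in electronic energy and a barrier is counted from the complex of the two partners, unless something else is named. How much does the answer depend on the method? One set of structures, the saddle point and the minima on both sides as optimised at B3LYP-D3(BJ)/def2-SVP, gives a barrier in electronic energy above the complex of the two partners in the gas phase of 25.5 kcal/mol at B3LYP-D3(BJ)/def2-SVP, 23.0 kcal/mol at B3LYP/6-31G(d), 23.5 kcal/mol at B3LYP-D3(BJ)/6-31G(d), 22.8 kcal/mol at B3LYP-D3(BJ)/def2-TZVP and 30.8 kcal/mol at ωB97M-V/def2-TZVP. The blind forecast of 15.0 kcal/mol for the barrier in electronic energy above the complex of the two partners at ωB97M-V/def2-TZVP//B3LYP-D3(BJ)/def2-SVP in the gas phase lies 15.8 kcal/mol under the calculated value.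

And the far end of the path? The calculation arrives at a -26.8 kcal/mol reaction energy in electronic energy between the minima at the two ends of the path at ωB97M-V/def2-TZVP//B3LYP-D3(BJ)/def2-SVP in the gas phase.

Where is the energy spent on the way up? The electronic distortion energy of partner A at B3LYP-D3(BJ)/def2-SVP in the gas phase, 1.3 kcal/mol, is smaller than that of partner B, 32.4 kcal/mol. Against that stands an electronic interaction energy of -22.2 kcal/mol between the two distorted partners at the transition state at B3LYP-D3(BJ)/def2-SVP in the gas phase.

Does charge pass between the partners? Bond orders are Wiberg bond orders in the IAO basis and charges are IAO charges, at B3LYP-D3(BJ)/def2-SVP. Partner A has given up 0.44 e of charge at the transition state. On N7 the structures carry -0.25 e on N7 at the reactant end of the path and -0.04 e on N7 at the transition state. As for the frontier orbitals, the gap from the HOMO of partner B to the LUMO of partner A at B3LYP-D3(BJ)/def2-SVP, 7.1 eV, is larger than the gap from the HOMO of partner A to the LUMO of partner B at B3LYP-D3(BJ)/def2-SVP, 6.4 eV.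

Now the proton. The path opens with O8-H8 measuring 1.01 Å at the reactant end of the path, and the saddle point shows O8-H8 measuring 1.02 Å at the transition state. The forecast of 1.03 Å for O8-H8 is 0.01 Å longer than the calculated value and counts as a hit.

What of its new partner? The optimised structures have H8-O9 measuring 1.01 Å at the product end of the path and H8-O9 measuring 1.60 Å at the transition state. The forecast of 1.55 Å for H8-O9 is 0.05 Å shorter than the calculated value and counts as a hit.

The heavy atoms remain. The peroxide link appears as O8-O2 measuring 1.43 Å at the reactant end of the path and O8-O2 measuring 1.89 Å at the transition state, and the new link to the ring appears as N7-O8 measuring 1.81 Å.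

How far has each bond come on the scale of its whole change? O8-O2 stands at 54% of its change in bond order, and N7-O8 stands at 37% of its change in bond order. H8-O9 stands at 25% of its change in bond order, and O8-H8 stands at 1% of its change in bond order. On average the four forming and breaking bonds stand at 29% of their change in bond order. The blind forecast that the transition state would be early holds: the saddle point is early.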